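Two bonds have to break in `C/C(Br)=[C:1]1/[CH2:9][C:3](=O)[O:5]1>>CC(Br)=[C:1]=[O:5].O=[C:3]=[CH2:9]`, C9-C1 and C3-O5, and no bond forms between atoms that were unbonded. As drawn, from left to right, this step is a [2+2] cycloreversion of a 4-alkylidene beta-lactone to two ketenes. The reactant holds a four-membered ring in which the methylene carbon C9 stands between C1 and C3, and O5 links C3 to C1. Outside the ring, C3 carries a carbonyl oxygen, and C1 carries a double bond to a carbon bearing a methyl group and a bromine atom. C9-C3 rises to a double bond, and O5-C1 rises to a double bond. The fragment holding C3 and C9 is the unsubstituted ketene `[CH2:9]=[C:3]=O`, with its methylene end at C9. The fragment holding C1 and O5 is the methyl- and bromine-substituted ketene `CC(Br)=[C:1]=[O:5]`, with C1 as its central carbon. A solvent model enters by single points alone, on the geometries optimised in the gas phase; as its zero a barrier has the reactant at its lowest located minimum; every barrier here is an electronic energy at B3LYP-D3(BJ)/def2-SVP. The barrier of this step is 47.2 kcal/mol in the gas phase, 44.3 kcal/mol in a conductor-like polarizable continuum model of toluene, and the shift is -2.9 kcal/mol. Looking at all 55 counted steps of this class, the median of the shifts is -2.5 kcal/mol, and -3.6 kcal/mol to -1.5 kcal/mol is the span of eight in ten; this step belongs to those counted and lies within that span. As for a further step of this class, to get the barrier in the conductor-like model of toluene, take 2.5 kcal/mol off the one in the gas phase, plus or minus 1.1 kcal/mol, the span's greatest distance from the median; the margin speaks of the shift alone and leaves open whether the continuum model is right. Worked through for this step, 47.2 kcal/mol less 2.5 kcal/mol equals 44.7 kcal/mol, beside 44.3 kcal/mol computed in the conductor-like model of toluene, so that 0.4 kcal/mol lies between the two, inside the margin; had nothing been taken off, 2.9 kcal/mol would lie between the two.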